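Notes to self on this step: `CC(=O)N(C)[CH2:8][C:2](=O)[N:3]=[N+:4]=[N-:7]>>CC(=O)N(C)[CH2:8][N:3]=[C:2]=O.[N:4]#[N:7]`.

First impression from the structures: the forecaster thought that C8 would travel from C2 to N3 in one shift, while N4 and N7 would leave as dinitrogen.

The step drawn here, read from left to right, is a Curtius rearrangement.

Reading the drawing before going on: C8 is a methylene carbon bonded to the amide nitrogen and to the carbonyl carbon C2. That amide nitrogen also bears a methyl group and an acetyl group. C2 carries the azide chain N3, N4, N7. C8-N3 forms, C8-C2 breaks and N3-N4 breaks. C2-N3 rises to a double bond, and N4-N7 becomes the triple bond of dinitrogen.

On the height of the barrier, the forecaster started from the neighbour of C8. The forecaster reasoned that the lone pair on the amide nitrogen could help a migrating carbon by easing the partial positive charge that would build up on it. The forecaster judged that the acetyl carbonyl already draws on that lone pair, so that the help should be muted. The barrier was expected to sit close to that of a plain alkyl acyl azide, and only slightly below it. The forecaster argued that the pull toward dinitrogen and the isocyanate should matter less for the barrier than the joint loosening of C8-C2 and N3-N4.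

For the geometry, the forecaster pictured C8 bridging C2 and N3 with a long forming bond to N3. It expected N3-N4 to be stretched beyond a normal length but to be still unbroken, since the dinitrogen would leave as the migration went on. C8-C2 was expected to be only moderately stretched. The forecaster concluded that making and breaking would both be partly advanced, and that the transition state would be central.

Now the computed side, beginning with the climb. The conventions first: barriers are counted from the reactant at its lowest located minimum; unless something else is named they are given in electronic energy, in the gas phase, at ωB97M-V/def2-TZVP//B3LYP-D3(BJ)/def2-SVP. For this step the calculation gives a 29.7 kcal/mol barrier in electronic energy above the reactant at its lowest located minimum at ωB97M-V/def2-TZVP//B3LYP-D3(BJ)/def2-SVP in the gas phase. The blind forecast of 27.5 kcal/mol for the barrier in electronic energy above the reactant at its lowest located minimum at ωB97M-V/def2-TZVP//B3LYP-D3(BJ)/def2-SVP in the gas phase was 2.2 kcal/mol too low. The overall balance of the step comes out as a reaction energy of -53.9 kcal/mol in electronic energy between the separate, relaxed molecules of the two sides at ωB97M-V/def2-TZVP//B3LYP-D3(BJ)/def2-SVP in the gas phase.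

Geometry next, one bond at a time, beginning with the bond that has to form between the migrating carbon and the proximal nitrogen. The new bond ends up with C8-N3 measuring 1.45 Å at the product end of the path. The optimised saddle point has C8-N3 measuring 2.25 Å at the transition state. The forecast of 1.98 Å for C8-N3 was 0.27 Å too short.

Then the bond that ties the leaving nitrogens to the rest of the molecule. The path opens with N3-N4 measuring 1.24 Å at the reactant end of the path. The saddle point has N3-N4 measuring 1.74 Å at the transition state. The forecast of 1.70 Å for N3-N4 was 0.04 Å too short, which counts as a hit.

The third bond is the one the migrating carbon leaves behind, and the calculation has it running from C8-C2 measuring 1.53 Å at the reactant end of the path to C8-C2 measuring 1.63 Å at the transition state.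

Lengths alone leave open how much bonding remains, so on to the electrons. Terms for this part: by bond order is meant the Wiberg bond order in the IAO basis, by charge the IAO charge, at B3LYP-D3(BJ)/def2-SVP. For the three bonds that form or break, the saddle point has C8-N3 with a bond order of 0.11 at the transition state, C8-C2 with a bond order of 0.74 and N3-N4 with a bond order of 0.53. The two bonds that only shift in order stand at C2-N3 with a bond order of 1.47 and N4-N7 with a bond order of 2.83.

The azide nitrogens give one more view, with 0.36 e on N4 at the reactant end of the path and 0.15 e on N4 at the transition state. Beside these stand -0.32 e on N3 at the reactant end of the path and -0.28 e on N3 at the transition state.

How far along is each bond, then? C8-N3 has covered 11% of the way to its product bond order. C8-C2 has covered 22% of the way to its product bond order. N3-N4 has covered 63% of the way to its product bond order. The three forming and breaking bonds have made 32% of their change in bond order on average. The blind forecast that the transition state would be central does not hold: this is an early transition state.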